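Which groups sit on the reacting atoms of `Fc1ccc([C:8]#[N+:1][CH2-:9])cc1.C[Se][CH:2]=[CH2:7]>>C[Se][C@@H:2]1[C:8](c2ccc(F)cc2)=[N:1][CH2:9][CH2:7]1`? C8 carries a benzene ring with a fluorine at its far end, and as drawn it is triply bonded to N1, which bears the positive charge. C9, a methylene end with the negative charge, stands on N1. In the alkene, C2 carries the methylseleno group and C7 is the bare terminal carbon. Two new bonds form, C8-C2 and C9-C7, and C2-C7 drops to a single bond. The product holds a five-membered ring with one carbon-nitrogen double bond. The step drawn here, read from left to right, is a 1,3-dipolar cycloaddition of a nitrile ylide to an alkene.

What should the structures alone lead one to guess? The forecaster reasoned that the frontier orbital gap of the dipole was small. It expected the linear dipole to pay little for bending toward the alkene. It expected the selenium to make the alkene a slightly less ideal partner. It concluded that the barrier should stay low. The forecaster reasoned that two pi bonds would become two sigma bonds and that the charge separation of the ylide would vanish. It expected a strongly downhill step.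

How high is the barrier? The level is ωB97M-V/def2-TZVP//B3LYP-D3(BJ)/def2-SVP in the gas phase, the energies are given in electronic energy and a barrier is counted from the separated molecules, unless something else is named. The calculation finds a 7.9 kcal/mol barrier at ωB97M-V/def2-TZVP//B3LYP-D3(BJ)/def2-SVP in the gas phase, in electronic energy, above the separated molecules. The blind forecast of 8.0 kcal/mol for the barrier in electronic energy above the separated molecules at ωB97M-V/def2-TZVP//B3LYP-D3(BJ)/def2-SVP in the gas phase came out 0.1 kcal/mol too high, which counts as a hit.

From where can that barrier be counted? The separated molecules are one zero. The complex of the two partners, the minimum at the reactant end of the path, is another. The second count gives a 13.0 kcal/mol barrier at ωB97M-V/def2-TZVP//B3LYP-D3(BJ)/def2-SVP in the gas phase, in electronic energy, above the complex of the two partners. The same two zeros can also be compared at the level that made the geometries. Counted from the complex of the two partners the barrier in electronic energy at B3LYP-D3(BJ)/def2-SVP in the gas phase is 6.6 kcal/mol higher than counted from the separated molecules. Keep basis-set superposition in mind: with a double-zeta basis, partners that sit close use each other's basis functions, so the complex and the saddle point both come out a few kcal/mol too low relative to the separated molecules.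

What does the level of theory do to the number? Keeping the structures of the saddle point and of the minima on both sides as B3LYP-D3(BJ)/def2-SVP gave them, the barrier in electronic energy above the separated molecules in the gas phase is 4.6 kcal/mol at B3LYP-D3(BJ)/def2-SVP, 5.9 kcal/mol at B3LYP-D3(BJ)/def2-TZVP, 7.6 kcal/mol at ωB97X-D/def2-SVP, 9.2 kcal/mol at ωB97X-D/def2-TZVP and 7.9 kcal/mol at ωB97M-V/def2-TZVP. With a change of basis set alone, going from B3LYP-D3(BJ)/def2-SVP to B3LYP-D3(BJ)/def2-TZVP//B3LYP-D3(BJ)/def2-SVP, in electronic energy in the gas phase, raises the barrier, counted from the separated molecules, by 1.3 kcal/mol. With a change of functional alone, going from B3LYP-D3(BJ)/def2-SVP to ωB97X-D/def2-SVP//B3LYP-D3(BJ)/def2-SVP, in electronic energy in the gas phase, raises the barrier, counted from the separated molecules, by 3.0 kcal/mol. With a change of both, going from B3LYP-D3(BJ)/def2-SVP to ωB97X-D/def2-TZVP//B3LYP-D3(BJ)/def2-SVP, in electronic energy in the gas phase, raises the barrier, counted from the separated molecules, by 4.6 kcal/mol.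

What do continuum media do to the barrier? Two media remain, each in two models. Going from the gas phase to a conductor-like polarizable continuum model of acetonitrile at B3LYP-D3(BJ)/def2-SVP, in electronic energy, raises the barrier, counted from the separated molecules, by 1.8 kcal/mol, and going from the gas phase to the SMD (solvation model based on density) continuum model of acetonitrile at B3LYP-D3(BJ)/def2-SVP, in electronic energy, raises the barrier, counted from the separated molecules, by 1.8 kcal/mol. The other medium comes next. Going from the gas phase to a conductor-like polarizable continuum model of toluene at B3LYP-D3(BJ)/def2-SVP, in electronic energy, moves the barrier, counted from the separated molecules, by 1.0 kcal/mol: the two values count as about the same, and going from the gas phase to the SMD (solvation model based on density) continuum model of toluene at B3LYP-D3(BJ)/def2-SVP, in electronic energy, raises the barrier, counted from the separated molecules, by 1.4 kcal/mol.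

Where does the step lead? The step has a reaction energy of -71.8 kcal/mol at ωB97M-V/def2-TZVP//B3LYP-D3(BJ)/def2-SVP in the gas phase, in electronic energy, between the minima at the two ends of the path. It also shows a reaction energy of -64.8 kcal/mol at B3LYP-D3(BJ)/def2-SVP in the gas phase, in electronic energy, between the minima at the two ends of the path. Its two sides have a reaction energy of -78.7 kcal/mol at ωB97M-V/def2-TZVP//B3LYP-D3(BJ)/def2-SVP in the gas phase, in electronic energy, between the separate, relaxed molecules of the two sides. The blind forecast of -55.0 kcal/mol for the reaction energy in electronic energy between the separate, relaxed molecules of the two sides at ωB97M-V/def2-TZVP//B3LYP-D3(BJ)/def2-SVP in the gas phase came out 23.7 kcal/mol too high.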